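What does the step `CC(=O)[C:3]#[N+:5][O-:2].CCC[C:1]#[C:7]C>>CCC[c:1]1[c:3](C(C)=O)[n:5][o:2][c:7]1C` make of its two molecules, and what margin does a further step of its class call for? In `CC(=O)[C:3]#[N+:5][O-:2]`, C3 carries an acetyl group through a bond to its carbonyl carbon and is triply bonded to N5; N5 bears a formal positive charge and is singly bonded to O2, which bears a formal negative charge. In `C[C:7]#[C:1]CCC`, the triple bond C1-C7 joins C1, which carries a propyl chain, to C7, which carries a methyl group. As drawn, from left to right, this step is a 1,3-dipolar cycloaddition of a nitrile oxide to an alkyne. The two molecules become one neutral molecule, `CCC[c:1]1[c:3](C(C)=O)[n:5][o:2][c:7]1C`, with the formal charges on N5 and O2 gone. Two bonds are new on the product side: C3-C1 joins the nitrile oxide carbon to the propyl-bearing alkyne carbon, and O2-C7 joins the oxygen to the methyl-bearing alkyne carbon. No drawn bond breaks. C3-N5 and C1-C7, each triple on the left, are each a double bond in one Kekulé form of the product. The new bonds close a ring of five atoms, which runs C3, N5, O2, C7, C1 and back to C3.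

Both levels are run on one set of geometries, from B3LYP-D3(BJ)/def2-SVP; a reaction energy is the difference between the separate, relaxed molecules of the two sides; all energies are electronic energies in the gas phase. This step's reaction energy reads -84.7 kcal/mol at B3LYP-D3(BJ)/def2-SVP and -88.6 kcal/mol at ωB97M-V/def2-TZVP, a shift of -3.9 kcal/mol. Over 231 counted steps of this class, shifts run from -4.5 kcal/mol to -2.6 kcal/mol in eight cases of ten, with a median of -3.5 kcal/mol; this step, one of those counted, lies inside that span. For a further step in this class, the class's rule gives its reaction energy at ωB97M-V/def2-TZVP as the one at B3LYP-D3(BJ)/def2-SVP less 3.5 kcal/mol, usually to within 1.0 kcal/mol (how far the span above reaches from its median); the margin tells how well the one level can stand in for the other in this class, not how accurate either is. This step by the rule: -84.7 kcal/mol less 3.5 kcal/mol comes to -88.2 kcal/mol; the calculation at ωB97M-V/def2-TZVP has -88.6 kcal/mol, 0.4 kcal/mol away, inside the margin.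

How often such an estimate holds was counted on some computed cases of the class; for further cases it may hold less often.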